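Start from the groups on and next to the reacting atoms, in the step as drawn: `CC1(C)[CH:6]=[CH:7][CH:5]=[CH:1]1.C1CC1[C:9](C1CC1)=[S:2]>>CC1(C)[C@H:6]2[CH:7]=[CH:5][C@@H:1]1[S:2][C:9]2(C1CC1)C1CC1`. The step drawn here, read from left to right, is a hetero-Diels-Alder reaction of a diene with a thiocarbonyl compound. On the left, the diene is a cyclopentadiene: a five-membered carbon ring with two double bonds and one saturated carbon that bears two methyl groups. Its double bonds are C6-C7 and C5-C1, joined through the single bond C7-C5. C6 and C1 are the outer ends of that diene; each carries one hydrogen and is bonded directly to the dimethyl carbon, so that carbon is the neighbour of both reacting ends. C7 and C5 carry one hydrogen each. The partner is a thiocarbonyl compound whose carbon-sulfur double bond is C9-S2. C9 bears two cyclopropyl groups, each attached through one ring carbon, and no hydrogen; S2 has no substituent beyond C9. On the right stands one molecule, a bridged bicycle. Two bonds form: C6-C9 and C1-S2. C6-C9 is a new bond between two carbons, and C1-S2 is a new bond between carbon and sulfur. C6-C7 drops to a single bond, C5-C1 drops to a single bond, C9-S2 drops to a single bond, and C7-C5 rises to a double bond. C1 and C6 are now the bridgeheads, drawn as stereocentres, each still with its one hydrogen. Three bridges run between them: the dimethyl carbon, the C7-C5 double bond, and the C9-S2 link. The new six-membered ring holds five carbons and one sulfur. Both levels are run on one set of geometries, from B3LYP-D3(BJ)/def2-SVP; each reaction energy is taken between the separate, relaxed molecules of the two sides; the energies are electronic, in the gas phase. At M06-2X/def2-TZVP this step's reaction energy is -13.7 kcal/mol; at ωB97M-V/def2-TZVP it is -18.0 kcal/mol; the shift is -4.3 kcal/mol. Among the 160 steps counted for this class, the shift has its median at -2.8 kcal/mol; -4.3 kcal/mol to -1.4 kcal/mol holds eight of ten; among those counted, this step lies at the lower end of that span. On a further step of the class, take 2.8 kcal/mol off the value at M06-2X/def2-TZVP, and the result estimates that step's reaction energy at ωB97M-V/def2-TZVP, with a margin of 1.5 kcal/mol, that span's farthest reach from its median; the margin is on the shift between the two levels alone, not on how accurate either level is; the margin, 1.5 kcal/mol, is more than half of the median's 2.8 kcal/mol: the rule tells which way the reaction energy shifts rather than by how much. Worked on this step, -13.7 kcal/mol less 2.8 kcal/mol makes -16.5 kcal/mol; at ωB97M-V/def2-TZVP the calculation gives -18.0 kcal/mol, a gap of 1.5 kcal/mol, inside the margin; without the median shift the two values lie 4.3 kcal/mol apart.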